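Bonds to make and break in `Fc1ccc(-c2cccc[n:9]2)cc1.[CH2:1]1[O:2][O:4]1>>Fc1ccc(-c2cccc[n+:9]2[O-:2])cc1.[CH2:1]=[O:4]`: N9-O2 has to form, while O2-O4 and O2-C1 have to break. As drawn, from left to right, this step is an oxidation of a pyridine at nitrogen to its N-oxide by a dioxirane. Substrate: `Fc1ccc(-c2cccc[n:9]2)cc1` is a pyridine ring with N9 as its one nitrogen, and a para-fluorophenyl group stands on the ring carbon right next to N9. N9 carries no hydrogen and no formal charge; its neighbours are that substituted carbon on one side and a ring carbon with a hydrogen on the other. Oxidant: `[CH2:1]1[O:2][O:4]1` is a three-membered ring of C1, O2 and O4. C1 is a methylene carbon, with two hydrogens and the two ring oxygens as its neighbours. O2 and O4 are joined to each other by the peroxide link O2-O4, and neither bears a formal charge. As drawn, the two oxygens are equivalent; the labels pick O2 as the one that ends up on N9. New in the pyridine product, `[O-:2][n+:9]1ccccc1-c1ccc(F)cc1`, is the N9-O2 bond, with a formal plus charge on N9 and a formal minus charge on O2, whose single neighbour is N9. On the other fragment, O4-C1 rises to a double bond, and `C=O`, formaldehyde, is what remains of the three-membered ring. Both barriers are electronic energies in the gas phase, counted from the separated molecules, on geometries from B3LYP-D3(BJ)/def2-SVP. The barrier of this step: 23.5 kcal/mol at M06-2X/def2-TZVP; 20.0 kcal/mol at ωB97M-V/def2-TZVP; the move, -3.5 kcal/mol. In its class the 33 steps computed alike have a median move of -3.4 kcal/mol; eight of ten are found in the span from -3.6 kcal/mol to -3.2 kcal/mol: this step lies inside that span. The ωB97M-V/def2-TZVP barrier of a next step computed alike is estimated from its M06-2X/def2-TZVP barrier by adding the class's median, and 0.2 kcal/mol is the allowance: of the steps counted, eight of ten or more bear that out. By themselves this step's two barriers differ by 3.5 kcal/mol; the sum with the median, 20.1 kcal/mol, is 0.1 kcal/mol off, within the allowance. None of the 33 steps counted is this step.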